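How far along its path does the saddle point of this step lie, `C[c:9]1[n:6][n:4][cH:10][n:2][n:1]1.COC(=O)[CH:3]=[CH2:11]>>COC(=O)[C@@H:3]1[C@:9]2(C)[N:6]=[N:4][C@@H:10]([N:2]=[N:1]2)[CH2:11]1`, and does that go with the rest of its class?

Start with the bonds to be made: C9-C3 and C10-C11 are the two new bonds, and each joins a ring carbon of the left-hand partner to an alkene carbon of the right-hand partner. As drawn, from left to right, this step is a Diels-Alder reaction of an azine with an alkene.

Now take the molecules one at a time. The azine is `C[c:9]1[n:6][n:4][cH:10][n:2][n:1]1`, a six-membered ring of four nitrogens and two carbons. Its two carbons are C9 and C10, and they stand opposite each other in the ring: N1 and N2 lie on one path between them, N6 and N4 on the other. C9 carries a methyl group and C10 carries a hydrogen. Each of these carbons has two ring nitrogens as neighbours, N1 and N6 at C9, N2 and N4 at C10.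

The alkene is `[CH2:11]=[CH:3]C(=O)OC`, methyl acrylate. Its double bond runs between C3 and C11. C3 carries one hydrogen and the methyl ester group, attached through the carbonyl carbon of that group. C11 is a methylene end with two hydrogens.

The pairing in this step puts the methyl-bearing C9 on the ester-bearing C3, and the hydrogen-bearing C10 on the methylene end C11.

The product is `COC(=O)[C@H:3]1[CH2:11][C@H:10]2[N:4]=[N:6][C@:9]1(C)[N:1]=[N:2]2`. Follow the remaining bonds into it. C3-C11 drops to a single bond. In the azine ring, C9-N1, C9-N6, N2-C10 and N4-C10 each drop to a single bond, while N1-N2 rises to a double bond and N6-N4 rises to a double bond. No atom leaves: the product holds every atom of the two partners.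

C9 and C10 have become bridgeheads, linked by three bridges of two atoms each: N1 and N2, N6 and N4, C3 and C11. Any two of those bridges make a six-membered ring with the two bridgehead carbons. C9 now bears its methyl group, N1, N6 and C3. C10 bears its hydrogen, N2, N4 and C11. C3 bears its hydrogen, the ester group, C9 and C11, and the ester group itself is the same on both sides of the arrow.

How far a bond has come means the share that it has made of its change in Wiberg bond order between the path's two ends; energies are electronic, at B3LYP-D3(BJ)/def2-SVP, in the gas phase, counted from the complex of the two partners. 17.1 kcal/mol up to the saddle point, -11.3 kcal/mol from end to end of the path. The saddle point in numbers: C9-C3 2.26 Å (bond order 0.31) and C10-C11 2.02 Å (bond order 0.44). There the two forming bonds have come 40% of their way on the mean; in its class, 210 steps computed alike, the median is 42% and eight of ten lie between 39% and 44%: this step lies at the lower edge of that span, within a point of its end. Up to a reaction energy of -7.0 kcal/mol, their median, these steps make up the more downhill half, with saddle points at a median of 41%; the other half at 43%: in this class the bonds have come less far at the saddle points of the more downhill steps; this step is of the more downhill half. Beside two other classes computed alike, from the most downhill on, each with its median reaction energy and the median of how far the bonds have come at its saddle points: a Curtius rearrangement, 165 steps: -47.7 kcal/mol, 35%; a [2+2] cycloaddition of a ketene with a carbonyl compound to a beta-lactone, 342 steps: -30.7 kcal/mol, 34%; this step's class, 210 steps: -7.0 kcal/mol, 42%. Eight of ten or more of the steps of this step's class keep within 3 points of its median; allow for as much on a next step of the class; less far the more downhill that next step is. For steps of this kind the more reliable ωB97M-V/def2-TZVP puts the reaction energy about 6 kcal/mol lower than B3LYP-D3(BJ)/def2-SVP does, which would make it about -17 kcal/mol for this step. At ωB97M-V/def2-TZVP the median reaction energy for this step's class would be about -13 kcal/mol in place of -7.0 kcal/mol. At ωB97M-V/def2-TZVP the median reaction energy for the Curtius rearrangement would be about -56 kcal/mol in place of -47.7 kcal/mol.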